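The bonds to be made and broken stand in the labelled atoms of `C=CC[N+:8](=[CH2:3])[O-:1].O=C[CH:9]=[CH2:2]>>C=CC[N:8]1[CH2:3][C@@H:9](C=O)[CH2:2][O:1]1`. The step drawn here, read from left to right, is a 1,3-dipolar cycloaddition of a nitrone to an alkene. The nitrone `C=CC[N+:8](=[CH2:3])[O-:1]` brings the three-atom unit O1, N8, C3. N8 carries the formal positive charge and O1 the formal negative charge. O1 is a terminal oxygen with a single bond to N8, and C3 is an unsubstituted methylene end, joined to N8 by a double bond. The third substituent on N8 is an allyl group, whose carbon-carbon double bond lies outside the set of reacting atoms and appears unchanged in the product. The partner `[CH2:2]=[CH:9]C=O` is acrolein, with C9 and C2 as its alkene unit. C2 is a terminal methylene carbon with two hydrogens, and C9 carries one hydrogen and the formyl group, whose carbon-oxygen double bond also appears unchanged on the right-hand side. The two new bonds pair the ends of the two molecules: C3, the methylene end of the nitrone, forms a new bond to C9, the formyl-bearing carbon, and O1 forms a new bond to C2, the methylene end of the alkene. C3-N8 drops to a single bond, and C9-C2 drops to a single bond. The formal charges on N8 and O1 are gone in the drawn product. The product `C=CC[N:8]1[CH2:3][C@@H:9](C=O)[CH2:2][O:1]1` holds a new ring of five atoms, N8, C3, C9, C2 and O1, with the allyl group on N8 and the formyl group on C9, now a stereocentre. Gas phase, electronic energies, barriers from the separated molecules; the geometries come from B3LYP-D3(BJ)/def2-SVP. The transition state computed for this step is the exo one. This step's barrier is 3.1 kcal/mol at B3LYP-D3(BJ)/def2-SVP and 7.2 kcal/mol at B3LYP-D3(BJ)/def2-TZVP: it moves by +4.1 kcal/mol. Of its class 299 steps are computed alike: for them that move has a median of +5.5 kcal/mol, and eight of ten lie between +4.3 kcal/mol and +6.6 kcal/mol: this step lies under the lower end of that span. A next step of this class computed alike: its barrier at B3LYP-D3(BJ)/def2-SVP plus the class's median, give or take 1.2 kcal/mol, is what to expect at B3LYP-D3(BJ)/def2-TZVP: it held in eight of ten or more of these steps. For this step the sum is 8.6 kcal/mol and the barrier at B3LYP-D3(BJ)/def2-TZVP 7.2 kcal/mol: 1.4 kcal/mol apart, outside the allowance.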